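`c1cc([CH:1]=[CH2:7])cs1.C[C:3](=[O:10])[O:2][OH:5]`

The forecaster pictured the terminal oxygen of the peracid being handed to both alkene carbons in a single cyclic arrangement. It reasoned that the peroxide link would stretch while the hydroxyl proton slid across to the carbonyl oxygen. The forecaster thought of the alkene as the nucleophile and of the peroxide oxygen as the electrophile, so the barrier should depend on the donor ability of the double bond. The forecaster argued that the thiophene ring on C1 would add to that donor ability, and that it would steady a positive charge building at C1. The forecaster inferred that the electronic cost would be eased by this, but it expected an entropic price for joining two molecules in an ordered ring. The bond from oxygen to the unsubstituted carbon was expected to run ahead, so C1-O5 should be the longer of the two new carbon-oxygen contacts. The proton was expected to be partly shifted toward O10 at the saddle point. The forecaster judged that the peroxide bond would still be far from broken and the carbon-oxygen bonds far from made, so the transition state should lie on the early side.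

The structures as drawn fix the bookkeeping. For the naming, partner A is `[CH2:7]=[CH:1]c1ccsc1`, which bears C1 and C7, and partner B is `C[C:3](=[O:10])[O:2][OH:5]`, which bears O2, C3, O5, H5 and O10. The labelled reaction is `c1cc([CH:1]=[CH2:7])cs1.C[C:3](=[O:10])[O:2][OH:5]>>c1cc([C@@H:1]2[CH2:7][O:5]2)cs1.C[C:3]([OH:10])=[O:2]`. C7-O5 and C1-O5 form and close a three-membered ring. H5-O10 forms, while O5-H5 and O5-O2 break. The products are the epoxide `c1cc([C@@H]2CO2)cs1` and the acid `CC(=O)O`.

The geometry of the saddle point comes next, beginning with the ring closure. The optimised structure has C7-O5 at 1.94 Å at the transition state and C1-O5 at 2.35 Å. On the contact to the substituted carbon, the forecast of 2.20 Å for C1-O5 was 0.15 Å too short, which counts as a hit. The proton is the second matter of geometry. In the same structure, O5-H5 at the transition state, 1.00 Å, is shorter than H5-O10, 1.67 Å. The blind forecast of 1.45 Å for H5-O10 at the transition state was 0.22 Å too short. The peroxide link appears as O5-O2 at 1.43 Å at the reactant end of the path and then as O5-O2 at 1.82 Å at the transition state. The stationary point carries a single imaginary frequency of 463i cm-1, and within that mode C7-O5 makes up 47% of the stretching of the several forming and breaking bonds in the imaginary mode.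

How far each bond has changed needs a definition: by bond order is meant the Wiberg bond order in the IAO basis, by charge the IAO charge, at B3LYP-D3(BJ)/def2-SVP. On that scale C7-O5 has covered 42% of the way to its product bond order at the transition state, and C1-O5 has covered 20% of the way to its product bond order. For the oxygen-oxygen link, O5-O2 has covered 47% of the way to its product bond order. For the proton transfer, H5-O10 has covered 10% of the way to its product bond order, and O5-H5 has covered 8% of the way to its product bond order. Over the whole set, on average the several forming and breaking bonds stand at 25% of their change in bond order. As to where the saddle point lies along the reaction, the blind forecast that the transition state would be early holds: the transition state is early. The flow of charge between the two molecules is also recorded: partner A has given up 0.31 e of charge at the transition state.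

The energies remain, and a convention precedes them: energies are given in free energy (low modes after Grimme, 1 atm) at ωB97M-V/def2-TZVP//B3LYP-D3(BJ)/def2-SVP in the gas phase, unless something else is named, and a barrier is counted from the separated molecules. The overall change is a -45.9 kcal/mol reaction energy in free energy (low modes after Grimme, 1 atm) between the separate, relaxed molecules of the two sides at ωB97M-V/def2-TZVP//B3LYP-D3(BJ)/def2-SVP in the gas phase. For the climb to the saddle point the calculation gives a barrier in free energy (low modes after Grimme, 1 atm) above the separated molecules at ωB97M-V/def2-TZVP//B3LYP-D3(BJ)/def2-SVP in the gas phase that comes to 36.6 kcal/mol. Set against that figure, the blind forecast of 26.0 kcal/mol for the barrier in free energy (low modes after Grimme, 1 atm) above the separated molecules at ωB97M-V/def2-TZVP//B3LYP-D3(BJ)/def2-SVP in the gas phase was 10.6 kcal/mol too low.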